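On seeing `C[CH:9]([CH3:6])[N:3](N)[O:5]N` beside `C[C@H:9]([O:5]N)[N:3]([CH3:6])N`, the forecaster thought of two neighbouring groups swapping places. As drawn, the methyl carbon C6 sits on C9 and the oxygen O5 sits on N3. In the product the methyl group is on nitrogen and the oxygen is on carbon. C9-C6 breaks and N3-O5 breaks, while C6-N3 forms and C9-O5 forms. The four reacting atoms make a ring of four at the transition state.

The forecaster reasoned that a migrating methyl carbon has no lone pair to bind both partners at once. It reasoned that the oxygen would move more readily, since it carries lone pairs and its bond to nitrogen was thought to be weak. Breaking the carbon-carbon bond was expected to cost the most, so the forecaster expected a barrier above what ordinary ring-shaped rearrangements need. The forecaster judged the exchange of bonds to be energetically favourable, yet it thought that the reorganisation of four bonds would keep the transition state central. The methyl group was pictured roughly midway between C9 and N3. The new bond to oxygen should, in the forecaster's view, be the shorter of the two forming bonds, since the lone pairs were expected to help.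

Now to the optimised saddle point, starting with the methyl group on its way to nitrogen. The calculation finds a C6-N3 distance of 2.20 Å at the transition state, against a C6-N3 distance of 1.45 Å at the product end of the path. The blind forecast of 2.10 Å for C6-N3 at the transition state came out 0.10 Å too short, which counts as a hit. On the oxygen side the structure has a C9-O5 distance of 2.04 Å, and the finished bond comes to a C9-O5 distance of 1.43 Å at the product end of the path. For this second contact, the blind forecast of 1.95 Å for C9-O5 at the transition state came out 0.09 Å too short, which counts as a hit.

The two breaking bonds are stretched as well: the saddle point shows a C9-C6 distance of 2.14 Å and an N3-O5 distance of 2.40 Å. The stationary point carries a single imaginary frequency of 792i cm-1.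

How far has each bond come? A word on definitions: the charges are IAO charges and the bond orders are of Wiberg's kind, in the IAO basis, at B3LYP-D3(BJ)/def2-SVP. On the breaking side, N3-O5 has made 96% of its change in bond order at the transition state, and C9-C6 has made 66% of its change in bond order. On the forming side, C6-N3 has made 26% of its change in bond order, and C9-O5 has made 30% of its change in bond order. As for the sequence, along the path N3-O5 changes before C9-C6, and the path runs in one stage. On average the four forming and breaking bonds stand at 55% of their change in bond order at the transition state. Regarding where the saddle point lies, the blind forecast that the transition state would be central holds: the transition state is central.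

What remains is the cost. For the energies, the level is ωB97M-V/def2-TZVP//B3LYP-D3(BJ)/def2-SVP in the gas phase and the energies are given in electronic energy, unless something else is named; a barrier is counted from the minimum at the reactant end of the path. The product side comes out with a -18.0 kcal/mol reaction energy in electronic energy between the minima at the two ends of the path at ωB97M-V/def2-TZVP//B3LYP-D3(BJ)/def2-SVP in the gas phase. The climb to the four-membered saddle point is a barrier of 77.5 kcal/mol in electronic energy above the minimum at the reactant end of the path at ωB97M-V/def2-TZVP//B3LYP-D3(BJ)/def2-SVP in the gas phase. Here the blind forecast of 58.0 kcal/mol for the barrier in electronic energy above the minimum at the reactant end of the path at ωB97M-V/def2-TZVP//B3LYP-D3(BJ)/def2-SVP in the gas phase came out 19.5 kcal/mol too low.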